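Student: What does the saddle point look like when the methoxy oxygen and a methyl group swap places across one carbon-carbon bond, and how high is the barrier?

Tutor: Let us begin where somebody begins who has only the drawings. The reactant is `CO[C@H](C)C(C)(N)N` and the product is `COC(N)(N)C(C)C`; with labels the step reads `C[O:4][C@H:2](C)[C:7](N)(N)[CH3:3]>>C[O:4][C:7](N)(N)[CH:2](C)[CH3:3]`. The carbon C2 carries the methoxy oxygen O4, and its neighbour C7 carries two amino groups and the methyl carbon C3. In the product the oxygen sits on C7 and the methyl carbon on C2. That means C2-O4 breaks and C7-C3 breaks, while C7-O4 forms and C2-C3 forms. The link between C2 and C7 is drawn the same on both sides, and the reacting atoms form a ring of four atoms at the transition state.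

The forecaster's first thought was that all four bonds would change in a single event through a four-centre arrangement. It reasoned that such an exchange of two single bonds is orbitally unfavourable, so the barrier should stay high whatever the substituents do. The forecaster argued that the lone pairs of the two amino groups would steady positive character on C7, so stretching C7-C3 should cost less than in a plain hydrocarbon. It thought that the lone pairs on O4 would let the oxygen bridge both carbons, and that this should bring the barrier down further. The forecaster judged the methyl shift to be the harder part of the exchange, so C7-C3 was expected to be more stretched at the saddle point than C2-O4. It pictured both old bonds as stretched while neither new bond would yet be short, so the transition state should lie midway along the change.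

Now to the optimised geometry, starting with the two bonds that break. At the start of the path the structure has C7-C3 at 1.53 Å at the reactant end of the path and C2-O4 at 1.43 Å. The methyl carbon comes next, and the saddle point shows C7-C3 at 2.24 Å at the transition state. On this distance, the forecast of 2.15 Å for C7-C3 is 0.09 Å shorter than the calculated value and counts as a hit. For the oxygen, the same structure has C2-O4 at 1.98 Å. The forecast of 2.05 Å for C2-O4 is 0.07 Å longer than the calculated value and counts as a hit. The two new contacts stand beside them, with C2-C3 at 2.15 Å and C7-O4 at 2.45 Å.

Lengths alone do not say how far each bond has come, and for that a convention is needed: by bond order is meant the Wiberg bond order in the IAO basis, by charge the IAO charge, at B3LYP-D3(BJ)/def2-SVP. Among the breaking bonds, C7-C3 stands at 73% of its change in bond order at the transition state, and C2-O4 stands at 65% of its change in bond order. Among the forming bonds, C2-C3 stands at 37% of its change in bond order, whereas C7-O4 stands at 4% of its change in bond order. Over the whole ring, on average the four forming and breaking bonds stand at 45% of their change in bond order. As to where the saddle point lies between the two ends, the blind forecast that the transition state would be central holds: the saddle point is central.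

The charges can be followed on the two migrating atoms. The oxygen goes from a charge of -0.40 e on O4 at the reactant end of the path to a charge of -0.65 e on O4 at the transition state. The methyl carbon goes from a charge of -0.39 e on C3 at the reactant end of the path to a charge of -0.52 e on C3 at the transition state.

That leaves your second question, the energy. A word on bookkeeping: barriers are counted from the minimum at the reactant end of the path; unless something else is named they are given in electronic energy, in the gas phase, at ωB97M-V/def2-TZVP//B3LYP-D3(BJ)/def2-SVP. Between the two minima the calculation finds a reaction energy of -3.4 kcal/mol in electronic energy between the minima at the two ends of the path at ωB97M-V/def2-TZVP//B3LYP-D3(BJ)/def2-SVP in the gas phase. The climb to the four-membered saddle point comes out as an 89.6 kcal/mol barrier in electronic energy above the minimum at the reactant end of the path at ωB97M-V/def2-TZVP//B3LYP-D3(BJ)/def2-SVP in the gas phase. Concerning that height, the blind forecast of 48.0 kcal/mol for the barrier in electronic energy above the minimum at the reactant end of the path at ωB97M-V/def2-TZVP//B3LYP-D3(BJ)/def2-SVP in the gas phase lies 41.6 kcal/mol under the calculated value.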